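Look at what sits at the reacting atoms in `C[C:4]#[N+:1][O-:2].CO[C@@H](C)[CH:7]=[O:8]>>CO[C@@H](C)[C@H:7]1[O:2][N:1]=[C:4](C)[O:8]1`. The left-hand molecule carries a methyl group on C4, C4 is joined to N1 by a triple bond, and O2 stands on N1, with formal charges on N1 and O2. The other molecule is an aldehyde: C7 carries a hydrogen and is double-bonded to O8, and next to C7 stands a stereocentre with a methoxy group and a methyl group. On the right, C4, N1, O2, C7 and O8 make up a five-membered ring, so C4-O8 and O2-C7 are new bonds. O8-C7 drops to a single bond, and C4-N1 is drawn as a double bond in the ring.

As drawn, from left to right, this step is a 1,3-dipolar cycloaddition of a nitrile oxide to a carbonyl group.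

What has to be known before anyone quotes a barrier for this step? Which kind of energy is meant, and from which zero is it counted? How much does the number depend on those two choices?

The convention comes first: energies are given in electronic energy at ωB97M-V/def2-TZVP//B3LYP-D3(BJ)/def2-SVP in the gas phase, unless something else is named, and a barrier is counted from the separated molecules. The calculation places the step at a barrier of 9.6 kcal/mol in electronic energy above the separated molecules at ωB97M-V/def2-TZVP//B3LYP-D3(BJ)/def2-SVP in the gas phase.

What happens once the vibrations at their zero point are counted? The step then shows a barrier of 10.9 kcal/mol in electronic energy with zero-point energy above the separated molecules at ωB97M-V/def2-TZVP//B3LYP-D3(BJ)/def2-SVP in the gas phase.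

Next comes temperature. The enthalpy of activation is the heat content of the saddle point minus that of the starting molecules, measured at constant pressure. For this step the enthalpy term appears as a barrier of 10.1 kcal/mol in enthalpy above the separated molecules at ωB97M-V/def2-TZVP//B3LYP-D3(BJ)/def2-SVP in the gas phase.

And the free energy? In its harmonic form the step has a barrier of 22.4 kcal/mol in free energy (harmonic, 1 atm) above the separated molecules at ωB97M-V/def2-TZVP//B3LYP-D3(BJ)/def2-SVP in the gas phase. How much hangs on the treatment of the low modes? The alternative treatment yields a barrier of 23.1 kcal/mol in free energy (low modes after Grimme, 1 atm) above the separated molecules at ωB97M-V/def2-TZVP//B3LYP-D3(BJ)/def2-SVP in the gas phase.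

The standard state is a further choice. With the harmonic form, the other standard state gives a barrier of 20.5 kcal/mol in free energy (harmonic, 1 M) above the separated molecules at ωB97M-V/def2-TZVP//B3LYP-D3(BJ)/def2-SVP in the gas phase. With the alternative treatment of the low modes, it gives a barrier of 21.2 kcal/mol in free energy (low modes after Grimme, 1 M) above the separated molecules at ωB97M-V/def2-TZVP//B3LYP-D3(BJ)/def2-SVP in the gas phase.

Every number so far starts from the separated molecules. What if the count starts from the complex that the two partners form? Counted from there, the climb comes out as a barrier of 16.5 kcal/mol in electronic energy above the complex of the two partners at ωB97M-V/def2-TZVP//B3LYP-D3(BJ)/def2-SVP in the gas phase. The free energy from this zero comes out as a barrier of 20.2 kcal/mol in free energy (harmonic, 1 atm) above the complex of the two partners at ωB97M-V/def2-TZVP//B3LYP-D3(BJ)/def2-SVP in the gas phase.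

How far apart do the two zeros lie? Counted from the complex of the two partners the barrier in electronic energy at B3LYP-D3(BJ)/def2-SVP in the gas phase is 8.1 kcal/mol higher than counted from the separated molecules. Keep basis-set superposition in mind: with a double-zeta basis, partners that sit close use each other's basis functions, so the complex and the saddle point both come out a few kcal/mol too low relative to the separated molecules.

What remains is where the step leads. The step ends with a reaction energy of -35.9 kcal/mol in electronic energy between the minima at the two ends of the path at ωB97M-V/def2-TZVP//B3LYP-D3(BJ)/def2-SVP in the gas phase. The same path has a reaction energy of -27.9 kcal/mol in electronic energy between the minima at the two ends of the path at B3LYP-D3(BJ)/def2-SVP in the gas phase.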